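The reactant side shows an alpha-keto primary amide whose ketone carbon is bonded to an alkene carbon bearing a methyl group; the other alkene carbon carries an amino group and one hydrogen. The labelled step is `C/[C:7]([C:2](=[O:4])[C:1](N)=O)=[CH:6]\N>>C[C:7](=[C:2]=[O:4])[C@@H:6](N)[C:1](N)=O`. On the product side the carboxamide group sits on the carbon that bears the amino group, and a ketene stands where the ketone was. One bond forms, C1-C6, and one bond breaks, C2-C1.

In e, and in the order reactant end of the path, transition state, product end, the labelled atoms bear these IAO charges, at B3LYP-D3(BJ)/def2-SVP: C1 0.38, 0.28, 0.41; C2 0.28, 0.33, 0.39; C7 -0.13, -0.21, -0.21; C6 0.02, 0.06, -0.03; O4 -0.47, -0.36, -0.28. C1 is the carbonyl carbon of the primary amide, the atom that changes its carbon neighbour in this step, and of the three places it is at the transition state that C1 is most negative: by 0.10 e against the reactant end of the path, by 0.13 e against the product end. O4 is the ketone oxygen of the reactant side and the terminal oxygen of the ketene on the product side; among the labelled atoms O4 has become more positive by 0.11 e on the way to the transition state, more than any other.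

Bond by bond, the Wiberg order (IAO basis, at B3LYP-D3(BJ)/def2-SVP) at the reactant end of the path, the transition state, the product end: C1-C6 0.00, 0.32, 0.92; C2-C1 0.90, 0.34, 0.00; C2-C7 1.17, 1.50, 1.69; C2-O4 1.68, 1.83, 2.03; C7-C6 1.53, 1.10, 0.96. Both C2-C1 and C1-C6 end at the amide carbon, which travels from the ketone carbon to the amino-bearing carbon across a ring of four labelled atoms, with O4 outside that ring. In the computed bond orders, at the transition state C2-C1, which breaks, has gone through 62% of its change in bond order, the most among the bonds that form or break, and C1-C6, which forms, through 35%, the least. Reactant end of the path, transition state, product end: in that order, the sum of the Wiberg orders of the changing bonds that end at one atom: C1 (C1-C6 and C2-C1): 0.90, 0.66, 0.92, the transition state's the lowest of the three. Where a labelled atom with two or more changing bonds is more negative at the transition state than at either end of the path, the sum of these bonds' orders is lowest at the transition state, by 0.10 or more against both ends, in 95 of every 100 such atoms in the steps computed for this set as this one was, neither lowest nor highest by that much in 5, and highest in 0; C1 belongs to the 95 with the lowest sum at the transition state. For the migration of the carboxamide group from C2 to C6 the calculation gives a barrier of 71.9 kcal/mol in electronic energy above the minimum at the reactant end of the path at ωB97M-V/def2-TZVP//B3LYP-D3(BJ)/def2-SVP in the gas phase.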